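The reaction as drawn is `CC(C)C[n:7]1[n:1][cH:4][n:8][n:2]1>>CC(C)C[N-:7][N+:1]#[CH:4].[N:8]#[N:2]`.

What sits on the reacting atoms? The reactant ring has five atoms, four of them nitrogen and one carbon. N7 carries the isobutyl group through its methylene carbon and has N1 and N2 as its ring neighbours. C4 carries one hydrogen and stands between N1 and N8. The isobutyl group and that hydrogen are the only substituents on the ring.

Which bonds have to go? C4-N8 breaks and N7-N2 breaks. N8 and N2 stay joined and depart as dinitrogen. The other product keeps the chain of N7, N1 and C4, with a formal negative charge on N7 and a formal positive charge on N1. As drawn, from left to right, this step is a loss of dinitrogen from a 2-substituted tetrazole to a nitrile imine.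

How high is the saddle point between these two ends, and what number deserves the name of barrier? Several correct answers exist for this one saddle point, and the convention comes before any of them. For what comes now, unless the sentence names something else, read every energy as electronic energy at ωB97M-V/def2-TZVP on geometries from B3LYP-D3(BJ)/def2-SVP in the gas phase and every barrier as measured from the reactant at its lowest located minimum. The calculation finds a barrier of 53.3 kcal/mol at ωB97M-V/def2-TZVP//B3LYP-D3(BJ)/def2-SVP in the gas phase, in electronic energy, above the reactant at its lowest located minimum.

What becomes of this number once vibrations enter? Zero-point energy is the vibrational energy that a molecule keeps even in its lowest state. With this term the step shows a barrier of 49.0 kcal/mol at ωB97M-V/def2-TZVP//B3LYP-D3(BJ)/def2-SVP in the gas phase, in electronic energy with zero-point energy, above the reactant at its lowest located minimum. At B3LYP-D3(BJ)/def2-SVP in the gas phase, electronic energy with zero-point energy in place of electronic energy lowers the barrier, counted from the reactant at its lowest located minimum, by 4.3 kcal/mol.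

What does enthalpy make of the same saddle point? Here the step shows a barrier of 49.7 kcal/mol at ωB97M-V/def2-TZVP//B3LYP-D3(BJ)/def2-SVP in the gas phase, in enthalpy, above the reactant at its lowest located minimum. At B3LYP-D3(BJ)/def2-SVP in the gas phase, enthalpy in place of electronic energy lowers the barrier, counted from the reactant at its lowest located minimum, by 3.6 kcal/mol.

And free energy? The step now has a barrier of 48.1 kcal/mol at ωB97M-V/def2-TZVP//B3LYP-D3(BJ)/def2-SVP in the gas phase, in free energy (harmonic, 1 atm), above the reactant at its lowest located minimum. At B3LYP-D3(BJ)/def2-SVP in the gas phase, free energy (harmonic, 1 atm) in place of electronic energy lowers the barrier, counted from the reactant at its lowest located minimum, by 5.2 kcal/mol.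

How much hangs on the treatment of the low modes? The answer comes as a barrier of 48.3 kcal/mol at ωB97M-V/def2-TZVP//B3LYP-D3(BJ)/def2-SVP in the gas phase, in free energy (low modes after Grimme, 1 atm), above the reactant at its lowest located minimum.

What of the standard state? Changing it gives a barrier of 48.1 kcal/mol at ωB97M-V/def2-TZVP//B3LYP-D3(BJ)/def2-SVP in the gas phase, in free energy (harmonic, 1 M), above the reactant at its lowest located minimum. The other treatment of the low modes then gives a barrier of 48.3 kcal/mol at ωB97M-V/def2-TZVP//B3LYP-D3(BJ)/def2-SVP in the gas phase, in free energy (low modes after Grimme, 1 M), above the reactant at its lowest located minimum.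

From where is all of this counted? The step starts from one molecule, and every number so far takes that molecule at its lowest located minimum as zero. The end of the path itself offers a zero of its own. From that end the step shows a barrier of 53.3 kcal/mol at ωB97M-V/def2-TZVP//B3LYP-D3(BJ)/def2-SVP in the gas phase, in electronic energy, above the minimum at the reactant end of the path.

Where does the step lead? The step has a 25.1 kcal/mol reaction energy at B3LYP-D3(BJ)/def2-SVP in the gas phase, in electronic energy, between the minima at the two ends of the path. It also has a 26.3 kcal/mol reaction energy at ωB97M-V/def2-TZVP//B3LYP-D3(BJ)/def2-SVP in the gas phase, in electronic energy, between the minima at the two ends of the path.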